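`CC(=O)[CH:9]=[N+:5]=[N-:4].C/[CH:1]=[CH:2]/C1CCC1`

The ring to watch at the saddle point is one of five atoms, C9, N5, N4, C1 and C2, and the reaction it belongs to is `CC(=O)[CH:9]=[N+:5]=[N-:4].C/[CH:1]=[CH:2]/C1CCC1>>CC(=O)[C@@H:9]1[N:5]=[N:4][C@@H:1](C)[C@@H:2]1C1CCC1`. As drawn, from left to right, this step is a 1,3-dipolar cycloaddition of a diazo compound to an alkene.

Reading the drawing comes first: C9 is the diazo carbon and carries the carbonyl group, N5 is the middle nitrogen and N4 the end nitrogen. On the alkene, C1 carries a methyl group and C2 carries the cyclobutane ring. Two bonds form, C9-C2 and N4-C1. C9-N5 drops to a single bond. C2-C1 drops to a single bond as well. The product holds the two nitrogens side by side in a new ring, with stereocentres at C9, C1 and C2.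

The questions I want answered are plain ones. How high is the pass between the two molecules and the ring? How much energy does the step give back? How far do those two figures differ from one level of theory to another?

The saddle point and the minima on both sides were optimised at B3LYP-D3(BJ)/def2-SVP, and every other level is a single point on those geometries. Here the level is B3LYP-D3(BJ)/def2-SVP in the gas phase, energies are told in electronic energy and a barrier is measured from the separated molecules, save where something else is named. The calculation gives a 16.8 kcal/mol barrier in electronic energy above the separated molecules at B3LYP-D3(BJ)/def2-SVP in the gas phase. For the whole step it has a reaction energy of -25.4 kcal/mol in electronic energy between the separate, relaxed molecules of the two sides at B3LYP-D3(BJ)/def2-SVP in the gas phase.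

Now the other levels, starting with the one that keeps the basis set of the optimisation. This single point shows a 16.4 kcal/mol barrier in electronic energy above the separated molecules at PBE0-D3(BJ)/def2-SVP//B3LYP-D3(BJ)/def2-SVP in the gas phase. The step ends with a reaction energy of -33.5 kcal/mol in electronic energy between the separate, relaxed molecules of the two sides at PBE0-D3(BJ)/def2-SVP//B3LYP-D3(BJ)/def2-SVP in the gas phase. From B3LYP-D3(BJ)/def2-SVP to PBE0-D3(BJ)/def2-SVP//B3LYP-D3(BJ)/def2-SVP the barrier, counted from the separated molecules, moves by 0.4 kcal/mol: the two values count as about the same; both barriers are in electronic energy in the gas phase.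

The next level has a functional and a basis set of its own. Computed this way, the step shows an 18.5 kcal/mol barrier in electronic energy above the separated molecules at M06-2X/6-31G(d)//B3LYP-D3(BJ)/def2-SVP in the gas phase. The same single point closes the step with a reaction energy of -34.6 kcal/mol in electronic energy between the separate, relaxed molecules of the two sides at M06-2X/6-31G(d)//B3LYP-D3(BJ)/def2-SVP in the gas phase. From B3LYP-D3(BJ)/def2-SVP to M06-2X/6-31G(d)//B3LYP-D3(BJ)/def2-SVP the barrier, counted from the separated molecules, rises by 1.7 kcal/mol; both barriers are in electronic energy in the gas phase.

The remaining two levels share one functional and differ in basis set. With the first of them, the step has a 20.4 kcal/mol barrier in electronic energy above the separated molecules at ωB97X-D/6-311+G(d,p)//B3LYP-D3(BJ)/def2-SVP in the gas phase. Its end point comes with a reaction energy of -32.2 kcal/mol in electronic energy between the separate, relaxed molecules of the two sides at ωB97X-D/6-311+G(d,p)//B3LYP-D3(BJ)/def2-SVP in the gas phase. From B3LYP-D3(BJ)/def2-SVP to ωB97X-D/6-311+G(d,p)//B3LYP-D3(BJ)/def2-SVP the barrier, counted from the separated molecules, rises by 3.6 kcal/mol; both barriers are in electronic energy in the gas phase. The other basis set brings a 23.2 kcal/mol barrier in electronic energy above the separated molecules at ωB97X-D/def2-TZVP//B3LYP-D3(BJ)/def2-SVP in the gas phase. For the end point, this single point has a reaction energy of -28.6 kcal/mol in electronic energy between the separate, relaxed molecules of the two sides at ωB97X-D/def2-TZVP//B3LYP-D3(BJ)/def2-SVP in the gas phase. From B3LYP-D3(BJ)/def2-SVP to ωB97X-D/def2-TZVP//B3LYP-D3(BJ)/def2-SVP the barrier, counted from the separated molecules, rises by 6.4 kcal/mol; both barriers are in electronic energy in the gas phase.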